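`Cl[C:1]#[N+:6][O-:9].O=C[C:4](Cl)=[CH2:3]`

The ring in which the bonds change holds five atoms at the transition state, C1, N6, O9, C3 and C4, and the reaction that assembles them is `Cl[C:1]#[N+:6][O-:9].O=C[C:4](Cl)=[CH2:3]>>O=C[C@:4]1(Cl)[O:9][N:6]=[C:1](Cl)[CH2:3]1`. At the transition state, the carbonyl of the formyl group is s-cis to the reacting C3-C4 double bond.

What does each molecule bring? `[O-:9][N+:6]#[C:1]Cl` brings a chain of three atoms: C1 carries a chlorine and is triply bonded to N6, N6 bears a formal plus charge, and O9 bears a formal minus charge. `[CH2:3]=[C:4](Cl)C=O` brings two atoms joined by a double bond: the methylene end C3, and C4, which carries a chlorine and the formyl group.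

Which atoms meet? Each end of the chain meets one end of the double bond. C1-C3 and O9-C4 form in the same step. N6, the middle atom of the chain, gains no new partner and stays between C1 and O9.

What becomes of the multiple bonds? C1-N6 drops to a double bond. C3-C4 drops to a single bond.

What stands at the end of the step? The product `O=C[C@@:4]1(Cl)[CH2:3][C:1](Cl)=[N:6][O:9]1` has a ring of five atoms, running O9, N6, C1, C3, C4 and closed by the bond from C4 to O9. Every atom of both molecules is still there. C3 keeps its two hydrogens and now links C1 to C4. C4 has become a stereocentre, with O9, C3, the chlorine and the formyl carbon around it. The two chlorines and the formyl group are substituents on the ring, and the formal charges on N6 and O9 are gone as drawn.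

How high is the pass between these structures?

No structure was relaxed in a solvent: each number there rests on single points at the gas-phase geometries and is set against the gas phase; energies are electronic, at B3LYP-D3(BJ)/def2-SVP, the barrier counted from the complex of the two partners; 0.5 kcal/mol or less counts as about the same. The calculation gives this step a barrier of 7.2 kcal/mol in the gas phase.

The conductor-like model raises the barrier by 0.1 kcal/mol in acetonitrile and raises it by 0.1 kcal/mol in toluene: both count as about the same as in the gas phase. SMD lowers the barrier by 0.4 kcal/mol in acetonitrile and lowers it by 0.2 kcal/mol in toluene: both count as about the same as in the gas phase. The conductor-like model and SMD lie within 0.5 kcal/mol of each other in the barrier, for each solvent.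

The charges are IAO charges. The labelled atoms are C1, N6 and O9 of the chain and C3 and C4 of the double bond, and at them C1-C3 and O9-C4 form, C1-N6 drops to a double bond and C3-C4 drops to a single bond. Signs aside, the labelled atoms bear 0.17 e less charge at the transition state than at the reactant end of the path. Of every 100 steps computed alike whose labelled atoms bear over 0.10 e less charge, signs aside, at the transition state, acetonitrile in the conductor-like model lowers the barrier in 31, leaves it about the same in 35 and raises it in 34: this step is one of the 35 with about the same barrier; in SMD acetonitrile leaves this step's barrier about the same.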